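Notes to self on the ring closure of `c1coc([C:3](/[CH:9]=[CH:4]\[CH:1]=[CH2:8])=[CH2:5])n1` to `c1coc([C:3]2=[CH:9][CH:4]=[CH:1][CH2:8][CH2:5]2)n1`.

Start with what sits where. The reacting chain is six carbons: C5, C3, C9, C4, C1, C8. Both ends, C5 and C8, are terminal methylene carbons. C3 is the only carbon of the chain that bears a substituent, the oxazole ring, attached through the ring carbon that lies between the oxygen and the nitrogen. C9, C4 and C1 each carry one hydrogen. The middle double bond C4-C9 is drawn cis, so both arms of the chain hang on the same side of it.

Now the bookkeeping. One bond forms, C8-C5, and it closes a six-membered carbocycle. Three bonds drawn double in the reactant are drawn single in the product: C8-C1 drops to a single bond, C4-C9 drops to a single bond, and C3-C5 drops to a single bond. Two bonds go the other way: C1-C4 rises to a double bond and C9-C3 rises to a double bond. The oxazole keeps its drawn bonds and stays on C3, which ends up as one end of the cyclohexadiene unit.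

Questions for the walk along the path. Does the change happen in one go or in separate stages? Where on the path is the transition state? How high is the barrier? How long is C8-C5 at points on either side of the top?

Conventions: by bond order is meant the Wiberg bond order in the IAO basis, by charge the IAO charge. For the energies, the level is B3LYP-D3(BJ)/def2-SVP in the gas phase and the energies are given in electronic energy, unless something else is named; a barrier is counted from the minimum at the reactant end of the path.

On the shape, the path has a single stage.

The thing to watch throughout is the gap between the two methylene carbons. On the reactant side, at 24% of the stretch of the path in which the bonds change the electronic energy at B3LYP-D3(BJ)/def2-SVP in the gas phase is 12.5 kcal/mol above the minimum at the reactant end of the path, with C8-C5 at 2.58 Å (bond order 0.14).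

Next, the location of the top: the transition state comes at 48% of the stretch of the path in which the bonds change. Going by the bonds, judged by how far the bond changes have come, the transition state is central. As for the new bond itself, C8-C5 reaches half of its change at 54% of the stretch of the path in which the bonds change.

The height of the top comes out as a barrier of 17.8 kcal/mol in electronic energy above the minimum at the reactant end of the path at B3LYP-D3(BJ)/def2-SVP in the gas phase. A single point on the same geometry yields a barrier of 22.2 kcal/mol in electronic energy above the minimum at the reactant end of the path at ωB97M-V/def2-TZVP//B3LYP-D3(BJ)/def2-SVP in the gas phase.

What is left is the product side, where the question is how the C8-C5 distance and the energy stand close to the end of the stretch. There, at 96% of the stretch of the path in which the bonds change the electronic energy at B3LYP-D3(BJ)/def2-SVP in the gas phase is 9.4 kcal/mol below the minimum at the reactant end of the path, with C8-C5 at 1.69 Å (bond order 0.95).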